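Look at the drawings before anything else: `Oc1n[nH:13][cH:11][cH:7]1>>OC1=N[NH+:13]=[C-:11][CH2:7]1` and then `[H]/[N:10]=[N:6]\C.C[NH:2][CH2:5][NH2:8]>>[NH:8]=[CH2:5].C[N:6]([NH2:10])[NH:2]C`. Call them the first reaction and the second reaction, as they stand here.

Turn to the first reaction. What goes in? One molecule, `Oc1n[nH:13][cH:11][cH:7]1`. It is a ring of five atoms, three carbons and two nitrogens that stand next to each other, and one of the carbons bears a hydroxyl group. Go round from that carbon with me: a nitrogen with no hydrogen, then N13 with its hydrogen, then C11 with H11, then C7 with one hydrogen of its own, and you are back at the carbon with the hydroxyl group. Which atom moves? H11, and no other. C11-H11 breaks and C7-H11 forms. The hydrogen passes from one ring carbon to the neighbouring ring carbon. In the drawings C11-C7 drops to a single bond. N13-C11 gains double-bond character. At the transition state three of the four named atoms, C7, C11 and H11, form a ring, and N13 stands outside it. What is there at the end? You find `OC1=N[NH+:13]=[C-:11][CH2:7]1`. C7 now holds two hydrogens, C11 holds none and is drawn with a negative formal charge, and N13, still bearing its hydrogen, is drawn with a positive one. The five-membered ring and the hydroxyl group are untouched; one molecule goes in and one molecule comes out.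

Now you need the conventions for the heights. The level is ωB97M-V/def2-TZVP on geometries from B3LYP-D3(BJ)/def2-SVP in the gas phase throughout; the first reaction's barriers are counted from the minimum at the reactant end of the path, the second's from the separated molecules. Temperature 298.15 K; zero-point and thermal terms from a frequency calculation at B3LYP-D3(BJ)/def2-SVP. The hop of a hydrogen inside one ring comes with five heights. The first reaction's barrier in kcal/mol: electronic energy 66.3; with zero-point energy 63.2; enthalpy 63.1; free energy (harmonic, 1 atm) 63.3; free energy (low modes after Grimme, 1 M) 63.3.

On to the second reaction. How many molecules go in? Two. One is `[H]/[N:10]=[N:6]\C`, a nitrogen-nitrogen double bond in which N6 carries a methyl group and N10 carries a hydrogen. The other is `C[NH:2][CH2:5][NH2:8]`, a chain in which the methylene carbon C5 sits between two amine nitrogens: N2 bears a methyl group and one hydrogen, and N8 is the free amine end, with H8 as one of its two hydrogens. Which bonds change? N8-H8 breaks and H8-N10 forms: a hydrogen passes from the amine end of the chain to the outer nitrogen of the other molecule. N2-N6 forms, a new bond between the two molecules. C5-N2 breaks, and the chain comes apart at that place. C5-N8 rises to a double bond and N6-N10 drops to a single bond. The reacting atoms H8, N10, N6, N2, C5 and N8 form a ring of six atoms at the transition state. What comes out? Again two molecules: `[NH:8]=[CH2:5]`, a carbon-nitrogen double bond with hydrogens only, and `C[N:6]([NH2:10])[NH:2]C`, a chain of three nitrogens in a row, where N6 in the middle holds its methyl group, N2 holds the other methyl group, and N10 now has two hydrogens. The exchange between two molecules comes with its own five heights. The second reaction's barrier in kcal/mol: electronic energy 54.1; with zero-point energy 53.3; enthalpy 52.4; free energy (harmonic, 1 atm) 65.9; free energy (low modes after Grimme, 1 M) 64.1.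

One convention belongs to the closing entry of both lists. From 1 atm to 1 M: the second reaction's free-energy barrier, in which two molecules become one saddle point, falls by 1.9 kcal/mol at 298.15 K (RT ln 24.46); the first reaction's, in which one species goes in, stays as it is. What is left of the last step once the standard state is set aside, 0.0 in the first reaction and +0.1 kcal/mol in the second, is the low modes' treatment after Grimme.

Now set the drawings side by side. Where are they alike? Each moves one hydrogen from one heavy atom to another, each contains two nitrogens bonded to each other, and each passes through a ring of reacting atoms. Where do they part? In one the hydrogen goes from carbon to carbon within a ring that is already there, and the product is drawn with formal charges. In the other the hydrogen goes from nitrogen to nitrogen between two partners, a nitrogen-nitrogen bond is made, a carbon-nitrogen bond is given up, and no charge is drawn anywhere. As for what goes in, the second reaction starts from two molecules, the first reaction from one; in both a hydrogen is among the atoms whose bonds form or break.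

For the hydrogen hop in the ring and the six-atom exchange between two partners, the first reaction's barrier is the higher by 12.2 kcal/mol in electronic energy; in free energy (low modes after Grimme, 1 M) no more than 1.0 kcal/mol lies between the two. Next, for the same two hydrogen transfers, zero-point energy shifts the first reaction's barrier by -3.1 and the second reaction's by -0.8 kcal/mol; 2.3 kcal/mol lies between the two steps, and the lower one is the first reaction's. What does the calculation find when two molecules come into one structure, set beside one molecule that stays one? In the computed thermal terms from enthalpy to free energy (harmonic, 1 atm) the second reaction's barrier shifts by +13.5 and the first reaction's by +0.2 kcal/mol; 13.3 kcal/mol lies between the two steps, and the higher one is the second reaction's. One ring stays one ring while C11-H11 breaks. The first reaction: translation 0.0, rotation 0.0, vibrations +0.2 kcal/mol: together the step of +0.2 kcal/mol from enthalpy to free energy (harmonic, 1 atm). Where N2-N6 forms, two molecules become one structure. Of the second reaction's step of +13.5 kcal/mol from enthalpy to free energy (harmonic, 1 atm), translation gives +10.6, rotation +5.4, the vibrations -2.5 kcal/mol. Side by side, of the two steps from enthalpy to free energy, the motion of whole molecules (translation and rotation) gives +16.0 in the second reaction and 0.0 kcal/mol in the first reaction: in the second reaction the vibrations give back a part of what the lost motion costs. For two molecules meeting, set beside one molecule on its own, the step from enthalpy to free energy is the higher for the reaction from two molecules, as in 100 of 100 pairs of this kind. Two molecules that move and turn freely become one structure at the saddle point; motions of whole molecules become vibrations, entropy is lost, and at 298.15 K that loss raises the free-energy barrier.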